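`[Au+:4]<-1(<-[P:5](C(C)(C)C)(C)C(C)(C)C)<-[C:6](c2c(c(Sc3c([nH]c4ccc(Cl)cc43)C(=[O:1])N)cc(Cl)c2)[NH2:3])#[C:7]1C`

I begin with what stays put. The phosphine stays on gold through the step. The sulfur bridge stays between the chlorinated aniline ring and the chlorinated indole. The primary amide stays on that indole, with O1 as its oxygen. Here is the step: `[Au+:4]<-1(<-[P:5](C(C)(C)C)(C)C(C)(C)C)<-[C:6](c2c(c(Sc3c([nH]c4ccc(Cl)cc43)C(=[O:1])N)cc(Cl)c2)[NH2:3])#[C:7]1C>>[Au:4](<-[P:5](C(C)(C)C)(C)C(C)(C)C)[C:6]1c2cc(cc(c2[NH2+:3][C:7]=1C)Sc1c2c([nH]c1C(N)=[O:1])ccc(c2)Cl)Cl`

OrbMol v2 (a neural network potential) produced coordinates and energies. I read the start now. The ligands on Au4 at the start include di-tert-butylmethylphosphine. Au4 also holds the alkyne side-on, through C6 and C7. C6 sits on the aniline ring, C7 carries a methyl group, and N3 sits on the ring carbon next to the one holding C6. N3 holds H3 and a second hydrogen. What happens here is the attack of an ortho heteroatom on an aryl alkyne bound to gold. As drawn, C7-N3 forms while Au4-C7 breaks. At the end N3, C7 and C6 share a new ring fused to the old aniline ring, and gold holds C6 beside the phosphine. The complex carries a single positive charge, and the counterion was left out.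

I put my questions down. How far apart are C7 and N3 at the top? What becomes of the tie between Au4 and C7? Does H3 get to O1? What does the step cost?

I take the new contact first. C7-N3 is 2.40 Å at the top and 1.50 Å at the finish. The old tie to gold comes next. At the outset Au4-C7 is 2.32 Å, at the top 2.68 Å, at the finish 3.07 Å. Au4-C6 runs from 2.31 Å at the outset to 2.11 Å at the top and to 2.06 Å at the finish. Now I look at the alkyne carbons. C6-C7 comes to 1.25 Å at the top, against 1.22 Å at the outset and 1.34 Å at the finish. At the outset the angle Au4-C6-C7 is 75°, at the top 102°, at the finish 128°. I check the phosphine side. The angle P5-Au4-C6 passes from 173° at the top to 178° at the finish. Last comes the amide. The contact H3···O1 runs from 2.4 Å at the outset to 2.0 Å at the top and to 1.7 Å at the finish.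

OrbMol v2 was fitted to ωB97M-V/def2-TZVPD, and a small network taught at this level on like steps corrected its electronic energies. Now I turn to the energies. Barriers count from the starting form, as gas-phase electronic energy, save where noted. The forward step costs a 14.5 kcal/mol barrier in electronic energy. The barrier comes from a single starting conformer. The electronic energies hold no zero-point energy. I write down an activation barrier of 14.4 kcal/mol in free energy (298 K, one atmosphere, Grimme's treatment of low modes). The thermal terms stem from the uncorrected potential. The second minimum sits 15.0 kcal/mol below the first in electronic energy. In free energy at 298 K the end lies at -10.8 kcal/mol against the start. I also note a barrier of 29.5 kcal/mol in electronic energy for the way back.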